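I begin with the drawing: `[cH:10]1[c:2]([c:6](ccc1)[F:12])-[c:11]1[c:13]([cH:4]cc([cH:9]1)N1CCN(C)CC1)[NH:3][C:5](=O)c1ccc(o1)C#N`. I enter at the nitrile on the furan ring and follow that ring to its other side. There the carbonyl carbon C5 hangs off the furan. C5 is bonded to N3, and N3 holds H3. From N3 I step onto the first benzene ring. I note the piperazine on that ring, with a methyl group at its far nitrogen. I keep walking round the ring until I reach C11. C11 is bonded to C2 of the second benzene ring. That bond is the one I watch: C11-C2. No bond forms or breaks: this is a biaryl-type turn through the plane. Next to the axis, C6 bears a fluorine, C10 bears a hydrogen, C13 bears a nitrogen substituent and C9 bears a hydrogen. The neural network potential OrbMol v2 provided both energies and geometries. Before I read any result, I go back to the forecast made from the drawing alone.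

The forecaster took this flat passage for the milder planar arrangement, because each substituent met only a hydrogen: the amide nitrogen at C13 faced H10 and F12 faced H9. It judged the fluorine contact cheap, and it thought weak attraction between F12 and H9 offset part of that cost. It placed the main cost at the nitrogen against H10, since nitrogen was larger and its amide substituents filled the same region. It reasoned that the amide could relieve some of this by turning about N3-C13, taking the carbonyl and H3 out of the ring plane, while both rings splayed outward at C11 and C2. It counted that turn as a charge too, for the amide lost conjugation with its ring and the start lost any favourable contact of the amide hydrogen with the facing ring or fluorine. Adding these up, it settled on a modest barrier. It also pictured the rings well twisted at the start, as in a biaryl with one bulky ortho group and a fluorine, and it dismissed the remote piperazine and furan groups as nearly irrelevant.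

Now I read the calculation. Numbers mean gas-phase electronic energy, measured from the first minimum. I find a saddle point 12.5 kcal/mol above the start. The path was followed from a single starting conformer. For the barrier the guess stood at 6.5 kcal/mol, 6.0 kcal/mol too low. I take the other energies next. The step ends 1.0 kcal/mol above its start, and I count 11.5 kcal/mol for the reverse step. The potential aims to copy ωB97M-V with def2-TZVPD. I turn to the shape of the path. The twist of one ring against the other is about 70° at the start, 3° at the transition state and about 60° at the end. On the twist at the start the forecaster offered 55°, which is about 15° too narrow. Who faces whom? At the saddle point C13 faces C10 and C9 faces C6. The dihedral angle C13-C11-C2-C6 measures 177° in the transition state. What do the contacts do? Where C13 passes C10, H3···H10 closes to 2.10 Å at the saddle point. Where C9 passes C6, H9···F12 closes to 1.92 Å at the saddle point. What does the amide do? A turn about C13-N3 comes with the motion. What does the moving bond do? C11-C2 runs from 1.49 Å through 1.51 Å in the transition structure to 1.49 Å. And the angle at C2? The angle C11-C2-C6 runs from 122° at the start to 125° at the transition state and to 122° at the end. I stop at the edge of what I have. The passage with C13 facing C6 was not computed.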